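Consider the rearrangement `C=[C:4](C)[N:2](C[CH:3]=[O:9])[NH2:6]>>[H]/[N:6]=[N:2]/C[CH:3]([OH:9])[C:4](=C)C`, in which one molecule gives one molecule. How high is the barrier, and which of the two new bonds, C4-C3 or O9-H6, is further along at the transition state? Unless something else is named, an energy here is an electronic energy at B3LYP-D3/TZVP in the gas phase, and a barrier is counted from the reactant as the data set optimised it on its own. The energies are the RGD1 data set's own, at B3LYP-D3/TZVP; the set assigned the saddle point to this reaction with a trained classifier and reports no path followed from it at a DFT level; bond orders and charges are ours, at B3LYP-D3(BJ)/def2-SVP on the data set's geometries.

Which bonds change? In the reactant, N2 carries three groups: the isopropenyl carbon C4, the amino nitrogen N6, and a methylene group that bears the aldehyde carbon C3. In the product, C4 sits on C3, and O9 is a hydroxyl oxygen holding the former H6. So C4-C3 forms and O9-H6 forms, while N2-C4 breaks and N6-H6 breaks. N2-N6 rises to a double bond, and C3-O9 drops to a single bond.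

What kind of transition state is this? The reacting atoms C4, C3, O9, H6, N6 and N2 form a ring of six atoms. A solver has to judge two events inside it: the shift of a carbon group from nitrogen to carbon, and the transfer of a hydrogen from nitrogen to oxygen.

How stretched is the breaking carbon-nitrogen bond? The forecaster reasoned that the carbon shift would run through a tight cyclic arrangement of its own. It reasoned that this constraint should leave the bond from nitrogen to the migrating carbon stretched past a normal single bond. The calculation gives N2-C4 at 2.16 Å at the transition state, and the forecast of 2.10 Å for N2-C4 came out 0.06 Å too short, which counts as a hit.

How far has the hydrogen gone? The forecaster thought that the hydrogen transfer would have a comfortable cyclic arrangement to run through. It expected the hydrogen to sit roughly in the middle between its two partners, with its bond to nitrogen clearly stretched. The calculation places N6-H6 at 1.05 Å and O9-H6 at 1.79 Å. On that length, the forecast of 1.30 Å for N6-H6 came out 0.25 Å too long.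

Which new bond is further along? Here bond orders are needed: charges are IAO charges and bond orders are Wiberg bond orders in the IAO basis, at B3LYP-D3(BJ)/def2-SVP on the data set's geometries. For the carbon shift, N2-C4 has made 70% of its change in bond order at the transition state, and C4-C3 has made 50% of its change in bond order. For the hydrogen transfer, N6-H6 has made 15% of its change in bond order, and O9-H6 has made 13% of its change in bond order. Of the two new bonds, the bond order of O9-H6 at the transition state, 0.11, is smaller than that of C4-C3, 0.49. Over the whole ring, the four forming and breaking bonds have made 37% of their change in bond order on average at the transition state.

Where does the charge sit at the saddle point? The carbonyl group appears as O9 with a charge of -0.53 e and C3 with a charge of 0.17 e, and its own bond as C3-O9 with a bond order of 1.46. Between the two nitrogens the calculation finds N2-N6 with a bond order of 1.43.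

How high is the barrier? The forecaster argued that a plain shift of carbon over three atoms should be disfavoured by symmetry. It expected a high barrier, and it reasoned that the accompanying hydrogen transfer and the growing double bond between the nitrogens would ease it. The calculation gives a barrier of 62.8 kcal/mol in electronic energy at B3LYP-D3/TZVP in the gas phase (above the reactant as the data set optimised it on its own). On this quantity, the blind forecast of 42.0 kcal/mol for the barrier in electronic energy at B3LYP-D3/TZVP in the gas phase (above the reactant as the data set optimised it on its own) came out 20.8 kcal/mol too low.

What do the two sides of the equation say? The calculation gives a reaction energy of 6.1 kcal/mol in electronic energy at B3LYP-D3/TZVP in the gas phase (between the molecules of the two sides, each as the data set optimised it on its own). For the way back it gives a reverse barrier of 56.7 kcal/mol in electronic energy at B3LYP-D3/TZVP in the gas phase (above the product as the data set optimised it on its own).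

In short: a barrier of 62.8 kcal/mol in electronic energy at B3LYP-D3/TZVP in the gas phase (above the reactant as the data set optimised it on its own); C4-C3 further along than O9-H6 at the transition state.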